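`[CH:8]#[N+:4][NH-:2].CC(C)C[CH:7]=[CH2:9]`

The bonds change within a ring of five atoms: N2, N4 and C8 from `[CH:8]#[N+:4][NH-:2]`, C7 and C9 from `CC(C)C[CH:7]=[CH2:9]`. C8-C9 forms and N2-C7 forms, and the product `CC(C)C[C@H:7]1[NH:2][N:4]=[CH:8][CH2:9]1` holds these five atoms as a closed ring, with the isobutyl group on C7. In the drawn structures C8-N4 goes from a triple bond to a double bond, and C9-C7 drops to a single bond.

How high is the saddle point of this ring closure? The question needs a convention: barriers are counted from the separated molecules; unless something else is named they are given in electronic energy, in the gas phase, at ωB97M-V/def2-TZVP//B3LYP-D3(BJ)/def2-SVP. On that footing the calculation gives a barrier in electronic energy above the separated molecules at ωB97M-V/def2-TZVP//B3LYP-D3(BJ)/def2-SVP in the gas phase that comes to 8.3 kcal/mol.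

What does the vibration of the nuclei add? Zero-point energy is the vibrational energy that a molecule keeps even in its lowest state, because its atoms never come to rest. With this term included, the same saddle point shows a barrier in electronic energy with zero-point energy above the separated molecules at ωB97M-V/def2-TZVP//B3LYP-D3(BJ)/def2-SVP in the gas phase that comes to 9.8 kcal/mol.

What does the step to enthalpy do? Here the answer is a barrier in enthalpy above the separated molecules at ωB97M-V/def2-TZVP//B3LYP-D3(BJ)/def2-SVP in the gas phase that comes to 9.1 kcal/mol.

How high does the barrier stand in free energy? The harmonic treatment yields a barrier in free energy (harmonic, 1 atm) above the separated molecules at ωB97M-V/def2-TZVP//B3LYP-D3(BJ)/def2-SVP in the gas phase that comes to 21.0 kcal/mol. As a shift, going from electronic energy to free energy (harmonic, 1 atm) at B3LYP-D3(BJ)/def2-SVP in the gas phase raises the barrier, counted from the separated molecules, by 12.7 kcal/mol.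

Does the handling of the low modes matter? Treated after Grimme, they lead to a barrier in free energy (low modes after Grimme, 1 atm) above the separated molecules at ωB97M-V/def2-TZVP//B3LYP-D3(BJ)/def2-SVP in the gas phase that comes to 21.6 kcal/mol.

And the standard state? For the harmonic treatment the other standard state brings a barrier in free energy (harmonic, 1 M) above the separated molecules at ωB97M-V/def2-TZVP//B3LYP-D3(BJ)/def2-SVP in the gas phase that comes to 19.2 kcal/mol.

From where else can the count begin? The two molecules form a complex on the way to the saddle point, and that complex is a starting point of its own. Counted from it, the computed result is a barrier in electronic energy above the complex of the two partners at ωB97M-V/def2-TZVP//B3LYP-D3(BJ)/def2-SVP in the gas phase that comes to 12.3 kcal/mol. In free energy the same starting point goes with a barrier in free energy (harmonic, 1 atm) above the complex of the two partners at ωB97M-V/def2-TZVP//B3LYP-D3(BJ)/def2-SVP in the gas phase that comes to 16.4 kcal/mol.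

How far apart do the two starting points lie at the level of the geometry? There, counted from the complex of the two partners the barrier in electronic energy at B3LYP-D3(BJ)/def2-SVP in the gas phase is 5.4 kcal/mol higher than counted from the separated molecules. One caution: in a basis of this size each partner borrows the other's basis functions once the two are close, which lowers the complex and the transition state by a few kcal/mol against the separated molecules (basis-set superposition).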